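Which bonds have to be made and broken is read from the reaction as drawn, `[H]/N=C\[N+:2](C)=[C-:8]\[H].C[CH3:3]>>[H]/N=C\[N:2](C)[CH2:8][CH2:3]C`: C8-H3 and C8-C3 form, C3-H3 breaks, and C8-N2 drops to a single bond. What is called its class here: steps of two public data sets, computed anew, whose bonds form, break and change in order between the same elements and in the same pattern as this one's. One reactant, `[H]/[C-:8]=[N+:2](C)/C=N\[H]`, is an open-chain molecule, neutral overall, with a formal positive charge on N2 and a formal negative charge on C8. These two atoms are joined by a double bond. Beyond N2, C8 carries a single hydrogen and nothing else. Beyond C8, N2 carries a methyl group and a carbon that bears one hydrogen and is doubly bonded to a second nitrogen, which in turn carries a hydrogen. No bond of this imine unit stands among those that change. The other reactant, `C[CH3:3]`, is ethane: C3 is one of its two carbons and bears a methyl group and three hydrogens, H3 among them. Both new bonds end at C8, and their other ends, C3 and H3, are the two atoms of the bond that breaks. At the saddle point the three atoms C8, C3 and H3 form a ring, and C8-N2 lies outside that ring. The product, `[H]/N=C\[N:2](C)[CH2:8][CH2:3]C`, has no formal charges. New in it is a propyl chain on N2: C8 now bears two hydrogens, the former H3 among them, and is bonded to C3, which keeps its methyl group and two hydrogens. The geometries come from B3LYP-D3(BJ)/def2-SVP; the barriers, electronic energies in the gas phase, count from the separated molecules. This step's barrier reads 22.2 kcal/mol at M06-2X/def2-TZVP and 23.2 kcal/mol at ωB97M-V/def2-TZVP, a move by +1.0 kcal/mol. Among the 48 steps of its class computed alike the median move is +1.0 kcal/mol; between +0.1 kcal/mol and +1.9 kcal/mol lie eight of ten: this step lies inside that span. For a next step of this class computed alike: add the class's median to the barrier at M06-2X/def2-TZVP and allow for 0.9 kcal/mol: in eight of ten or more of these steps the sum lay that near the barrier at ωB97M-V/def2-TZVP. For this step too the sum came within the allowance: 23.2 kcal/mol, 0.0 kcal/mol from its barrier at ωB97M-V/def2-TZVP; with nothing added the two barriers lie 1.0 kcal/mol apart; this step is one of the 48 steps counted.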